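The forecaster thought first of a ring: it pictured the two hydrogens handed over in a single transition state with six atoms in the loop. The reactants are propene, `C[CH:2]=[CH2:5]`, and the amino alcohol `C[CH:9](O)[NH2:8]`. The products are `[H]/[N:8]=[C:9](/C)O` and propane, `C[CH2:2][CH3:5]`. Set side by side, the drawings show what has to change. C2-H9 forms and C5-H8 forms on the alkene side. H9-C9 breaks and H8-N8 breaks on the amino alcohol. C9-N8 rises to a double bond, and C2-C5 drops to a single bond.

The forecaster reasoned that the hydrogen on nitrogen would behave as a proton and the hydrogen on carbon as a hydride. It reasoned that the lone pairs on nitrogen and on the hydroxyl oxygen would help the hydride to leave. The forecaster argued that giving up a strong bond from carbon to hydrogen and a bond from nitrogen to hydrogen at once should be costly, and that the new bonds to carbon would repay only a part of that cost at the saddle point. It therefore expected a high barrier. The forecaster judged that the reaction would release only a little energy overall, since the new double bond and the lost alkene should roughly balance. From that, and from the cyclic handover, it expected a central transition state. H9 was expected to sit between its two carbons, with the old bond to C9 stretched and the new bond to C2 guessed as the longer of the two.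

Now to the geometry of the saddle point. The reacting atoms form a ring of six, and around the two moving hydrogens the calculation gives 1.33 Å for C2-H9 and 1.46 Å for C5-H8 and 1.39 Å for H9-C9 and 1.23 Å for H8-N8 at the transition state. The guess that C2-H9 would be longer than H9-C9 did not hold. For the two bonds on the alkene, C2-H9 at the transition state, 1.33 Å, is shorter than C5-H8, 1.46 Å.

Distances are one measure of a bond and bond orders are another. A word on definitions: bond orders are Wiberg bond orders in the IAO basis and charges are IAO charges, at B3LYP-D3(BJ)/def2-SVP on the data set's geometries. On how far each of the bonds to H9 has come: C2-H9 has made 53% of its change in bond order at the transition state, and H9-C9 has made 54% of its change in bond order. For the bonds to H8, C5-H8 has made 39% of its change in bond order, and H8-N8 has made 41% of its change in bond order. Over the whole set, the four forming and breaking bonds have made 47% of their change in bond order on average. The two bonds of the heavy-atom frame appear in the calculation as C9-N8 with a bond order of 1.31 and C2-C5 with a bond order of 1.32. The charges on the two hydrogens come out as H9 with a charge of 0.09 e and H8 with a charge of 0.20 e.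

Next come the energies, and they need a convention: the level is B3LYP-D3/TZVP in the gas phase and the energies are given in electronic energy, unless something else is named; a barrier is counted from the separate reactants, each as the data set optimised it on its own. The energies are the RGD1 data set's own, at B3LYP-D3/TZVP; the set assigned the saddle point to this reaction with a trained classifier and reports no path followed from it at a DFT level; bond orders and charges are ours, at B3LYP-D3(BJ)/def2-SVP on the data set's geometries. For the forward direction the calculation gives a barrier of 40.9 kcal/mol in electronic energy at B3LYP-D3/TZVP in the gas phase (above the separate reactants, each as the data set optimised it on its own). Between the two sides it gives a reaction energy of -18.8 kcal/mol in electronic energy at B3LYP-D3/TZVP in the gas phase (between the molecules of the two sides, each as the data set optimised it on its own). At this level the calculation shows more energy released than the forecaster guessed. For the way back it gives a reverse barrier of 59.7 kcal/mol in electronic energy at B3LYP-D3/TZVP in the gas phase (above the separate products, each as the data set optimised it on its own).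

That leaves the guesses, item by item. On the height of the climb: the blind forecast of 44.0 kcal/mol for the barrier in electronic energy at B3LYP-D3/TZVP in the gas phase (above the separate reactants, each as the data set optimised it on its own) came out 3.1 kcal/mol too high. On the character of the saddle point: the blind forecast that the transition state would be central holds: this is a central transition state. On the new bond to H9: the blind forecast of 1.48 Å for C2-H9 at the transition state came out 0.15 Å too long, which counts as a hit. On the old bond to H9: the forecast of 1.32 Å for H9-C9 came out 0.07 Å too short, which counts as a hit.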